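The bonds to make and break can be read straight from the drawing, `[BH3-:5][NH3+:7].C[C:1](C)=[N:8]CC#N>>[BH2:5][NH2:7].C[CH:1](C)[NH:8]CC#N`. Two bonds form, H7-N8 and H5-C1. Two bonds break, H7-N7 and B5-H5. The step drawn here, read from left to right, is a transfer of two hydrogens from an amine borane to an imine.

Look at where each hydrogen goes. H5 starts on the boron, B5, and ends on C1, the imine carbon that carries two methyl groups. H7 starts on the nitrogen N7 and ends on N8, the imine nitrogen, which also carries a methylene group with the cyano group at its end. C1-N8 drops to a single bond. On the left, B5 bears a formal negative charge and N7 a formal positive one; on the right both charges are gone. The cyano group is drawn the same on both sides, so it takes no part in the bond changes.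

A synthetic chemist wants two things from a calculation on this pair of molecules. How high is the barrier on the way from the separated molecules to the products? And what number does each other level give on the same structures?

The saddle point and the minima on both sides were optimised at B3LYP-D3(BJ)/def2-SVP in the gas phase, and every other level is a single point on those structures. What follows is electronic energy at B3LYP-D3(BJ)/def2-SVP in the gas phase wherever nothing else is named, with each barrier counted from the separated molecules. For the saddle point, the calculation finds a barrier of 2.9 kcal/mol in electronic energy above the separated molecules at B3LYP-D3(BJ)/def2-SVP in the gas phase. The first single point brings a barrier of 13.1 kcal/mol in electronic energy above the separated molecules at B3LYP/6-31G(d)//B3LYP-D3(BJ)/def2-SVP in the gas phase. The second delivers a barrier of 10.3 kcal/mol in electronic energy above the separated molecules at B3LYP/def2-SVP//B3LYP-D3(BJ)/def2-SVP in the gas phase. The third single point brings a barrier of 11.1 kcal/mol in electronic energy above the separated molecules at ωB97M-V/def2-TZVP//B3LYP-D3(BJ)/def2-SVP in the gas phase.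

Now the two ends of the step, each taken as separate molecules. The geometry's own level brings a reaction energy in electronic energy between the separate, relaxed molecules of the two sides at B3LYP-D3(BJ)/def2-SVP in the gas phase that comes to -28.5 kcal/mol. For the first single point there is a reaction energy in electronic energy between the separate, relaxed molecules of the two sides at B3LYP/6-31G(d)//B3LYP-D3(BJ)/def2-SVP in the gas phase that comes to -26.0 kcal/mol. The second has a reaction energy in electronic energy between the separate, relaxed molecules of the two sides at B3LYP/def2-SVP//B3LYP-D3(BJ)/def2-SVP in the gas phase that comes to -28.4 kcal/mol. The third ends the series with a reaction energy in electronic energy between the separate, relaxed molecules of the two sides at ωB97M-V/def2-TZVP//B3LYP-D3(BJ)/def2-SVP in the gas phase that comes to -28.5 kcal/mol.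

Back to the barrier, with each single point set against the geometry's own level, in the same order. From B3LYP-D3(BJ)/def2-SVP to B3LYP/6-31G(d)//B3LYP-D3(BJ)/def2-SVP the barrier, counted from the separated molecules, rises by 10.2 kcal/mol; both barriers are in electronic energy in the gas phase. Next comes the dispersion term. At B3LYP-D3(BJ)/def2-SVP, in electronic energy, the D3(BJ) dispersion term lowers the barrier, counted from the separated molecules, by 7.4 kcal/mol. Then comes the third single point. From B3LYP-D3(BJ)/def2-SVP to ωB97M-V/def2-TZVP//B3LYP-D3(BJ)/def2-SVP the barrier, counted from the separated molecules, rises by 8.2 kcal/mol; both barriers are in electronic energy in the gas phase.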